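The reactant `C[C@H:1]1[CH:7]=[C:9](c2cccc([N+](=O)[O-])c2)[CH2:4][C:2](=O)[O:6]1` is a six-membered cyclic ester. Which groups sit on its ring? C1 carries a methyl group and one hydrogen, is a stereocentre, and is bonded to the ring oxygen O6. C2 is the carbonyl carbon: it is joined to O6, to the second oxygen and to the methylene carbon C4. C9, next to C4, bears a nitrophenyl group, with the nitro group meta to the point of attachment. C9 is double-bonded to C7, a carbon with one hydrogen, and C7 is bonded to C1. So C4 lies between the carbonyl carbon and the aryl-bearing alkene carbon, and C1 lies between the ring oxygen and the alkene.

What does the reaction do to these atoms? It is drawn as `C[C@H:1]1[CH:7]=[C:9](c2cccc([N+](=O)[O-])c2)[CH2:4][C:2](=O)[O:6]1>>C/[CH:1]=[CH:7]/[C:9](c1cccc([N+](=O)[O-])c1)=[CH2:4].O=[C:2]=[O:6]`. Two bonds break, C4-C2 and C1-O6, and the ring opens into two molecules. C4-C9 rises to a double bond, C7-C1 rises to a double bond, O6-C2 rises to a double bond, and C9-C7 drops to a single bond. Going round the ring from C1 through C7, C9, C4, C2 and O6, every bond changes, and a bond gaining order alternates with one losing it.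

What comes out? C2 leaves with both its oxygens as carbon dioxide, `O=C=O`. C1, C7, C9 and C4 stay joined as the chain of the diene `[CH2:4]=[C:9](/[CH:7]=[CH:1]/C)c1cccc([N+](=O)[O-])c1`, with C4 as a methylene end, the nitrophenyl group still on C9 and the methyl group still on C1. C1 now carries a double bond, so its stereocentre is gone. The double bond C7-C1 is drawn trans.

How high is the barrier to this change?

Each number in a solvent rests on single points at the gas-phase geometries, in electronic energy at B3LYP-D3(BJ)/def2-SVP, and is set against the gas phase; the barrier is counted from the minimum at the reactant end of the path; up to 0.5 kcal/mol counts as about the same. The calculation finds a barrier of 32.0 kcal/mol in the gas phase.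

The conductor-like model lowers the barrier by 2.3 kcal/mol in acetonitrile and lowers it by 1.1 kcal/mol in toluene. SMD lowers the barrier by 1.5 kcal/mol in acetonitrile and lowers it by 0.4 kcal/mol in toluene: the second counts as about the same as in the gas phase. Between the conductor-like model and SMD the barrier differs most for acetonitrile: by 0.8 kcal/mol, SMD's being the higher.

By charge is meant the IAO charge. The labelled atoms are, as drawn, C1, C7, C9, C4, C2 and O6, the atoms of the reactant's ring, and at them C4-C2 and C1-O6 break, C4-C9, C7-C1 and O6-C2 rise to double bonds, and C9-C7 drops to a single bond. Signs aside, the labelled atoms bear 0.22 e more charge at the transition state than at the reactant end of the path. Take 100 steps computed alike whose labelled atoms bear over 0.10 e more charge, signs aside, at the transition state: acetonitrile in the conductor-like model lowers the barrier in 62 of them, leaves it about the same in 21 and raises it in 17; this step is among the 62 with the lower barrier; in SMD acetonitrile lowers this step's barrier.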